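What has to be known about this step, and what can be read from the structures alone? Here they are: `CC(C)O[C:8]([CH-:3][N+:5]#[C:9]C)=[C:4](C)[CH3:2]>>CC(C)O/[C:8](=[CH:3]/[N:5]=[CH:9]/C)[C:4](C)=[CH2:2]`. C9, the carbon that receives H2, carries a methyl group and a triple bond to N5. N5 bears the formal plus charge and is joined to C3, which bears the formal minus charge and one hydrogen. C3 is joined to C8. C8 carries an isopropoxy group and a double bond to C4. C4 carries two methyl groups, and one of them is C2, the carbon that gives up H2.

As drawn, from left to right, this step is a [1,6] shift of hydrogen from a methyl group, cis to the dipole on the far carbon of the vinyl group, to the nitrile carbon of a C-vinyl nitrile ylide, giving a 2-azatriene.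

Which bonds must change? H2-C9 forms and H2-C2 breaks. In the drawn product, C2-C4 rises to a double bond, C8-C3 rises to a double bond, C4-C8 drops to a single bond and N5-C9 drops to a double bond.

The saddle point and the minima on both sides were optimised at B3LYP-D3(BJ)/def2-SVP. Every other level named here is a single point on those geometries. What remains open can be put as three questions. What does each change of level do to the barrier? How high is the barrier at each level? What reaction energy does each level assign to the step?

Unless something else is named, barriers are counted from the reactant at its lowest located minimum and given in electronic energy, in the gas phase, at B3LYP-D3(BJ)/def2-SVP.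

What does a change of basis set alone do? Set against B3LYP-D3(BJ)/def2-SVP, B3LYP-D3(BJ)/def2-TZVP//B3LYP-D3(BJ)/def2-SVP raises the barrier, counted from the reactant at its lowest located minimum, by 1.4 kcal/mol; both barriers are in electronic energy in the gas phase. What about a second functional on that same basis set? Set against B3LYP-D3(BJ)/def2-SVP, M06-2X/def2-TZVP//B3LYP-D3(BJ)/def2-SVP raises the barrier, counted from the reactant at its lowest located minimum, by 4.9 kcal/mol; both barriers are in electronic energy in the gas phase. And a third functional on it? Set against B3LYP-D3(BJ)/def2-SVP, ωB97M-V/def2-TZVP//B3LYP-D3(BJ)/def2-SVP raises the barrier, counted from the reactant at its lowest located minimum, by 3.6 kcal/mol; both barriers are in electronic energy in the gas phase. What remains is a further functional on the basis set of the geometry. Set against B3LYP-D3(BJ)/def2-SVP, ωB97X-D/def2-SVP//B3LYP-D3(BJ)/def2-SVP raises the barrier, counted from the reactant at its lowest located minimum, by 1.2 kcal/mol; both barriers are in electronic energy in the gas phase.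

A shift leaves the height itself open, so how high is the barrier at each level? One set of structures, the saddle point and the minima on both sides as optimised at B3LYP-D3(BJ)/def2-SVP, gives a barrier in electronic energy above the reactant at its lowest located minimum in the gas phase of 13.6 kcal/mol at B3LYP-D3(BJ)/def2-SVP, 15.0 kcal/mol at B3LYP-D3(BJ)/def2-TZVP, 18.5 kcal/mol at M06-2X/def2-TZVP, 17.2 kcal/mol at ωB97M-V/def2-TZVP and 14.8 kcal/mol at ωB97X-D/def2-SVP.

What separates the two ends of the path? The calculation assigns the step a reaction energy of -23.2 kcal/mol in electronic energy between the reactant and the product, each at its lowest located minimum at B3LYP-D3(BJ)/def2-SVP in the gas phase. The single point with the basis set alone changed has a reaction energy of -23.3 kcal/mol in electronic energy between the reactant and the product, each at its lowest located minimum at B3LYP-D3(BJ)/def2-TZVP//B3LYP-D3(BJ)/def2-SVP in the gas phase. The next two single points have a reaction energy of -24.8 kcal/mol in electronic energy between the reactant and the product, each at its lowest located minimum at M06-2X/def2-TZVP//B3LYP-D3(BJ)/def2-SVP in the gas phase and a reaction energy of -26.2 kcal/mol in electronic energy between the reactant and the product, each at its lowest located minimum at ωB97M-V/def2-TZVP//B3LYP-D3(BJ)/def2-SVP in the gas phase. The remaining one has a reaction energy of -24.2 kcal/mol in electronic energy between the reactant and the product, each at its lowest located minimum at ωB97X-D/def2-SVP//B3LYP-D3(BJ)/def2-SVP in the gas phase.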